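Which bonds are made and which are lost in the step `CO[C:6](C)=[C:2]=O.c1csc([CH:7]=[O:8])c1>>CO[C@@:6]1(C)[C:2](=O)[O:8][C@@H:7]1c1cccs1`?

As drawn, from left to right, this step is a [2+2] cycloaddition of a ketene with a carbonyl compound to a beta-lactone.

On the left, C6 is the outer carbon of the ketene: it bears a methoxy group and a methyl group and is doubly bonded to C2, the central carbon, which is doubly bonded in turn to an unlabelled oxygen. The partner is an aldehyde: C7 bears one hydrogen and a thiophene ring, attached through the ring carbon next to sulfur, and is doubly bonded to O8. On the right stands a single molecule, the beta-lactone `CO[C@@:6]1(C)[C:2](=O)[O:8][C@@H:7]1c1cccs1`, with a ring of four atoms in the sequence C6, C2, O8, C7. Two bonds form: C6-C7 links the substituted ketene carbon to the aldehyde carbon, and C2-O8 links the central ketene carbon to the aldehyde oxygen. What is gone is a double bond on each side: C6-C2 drops to a single bond, and C7-O8 drops to a single bond. C2 is the carbonyl carbon of the lactone, with its doubly bonded oxygen outside the ring. C6 and C7 are stereocentres in the product, each drawn with a defined configuration.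

The comparison is of electronic energies in the gas phase; each reaction energy is taken between the separate, relaxed molecules of the two sides; the two levels differ in how the energy is computed, not in the structures: the geometries are those of B3LYP-D3(BJ)/def2-SVP. The reaction energy of this step is -29.8 kcal/mol at B3LYP/def2-SVP, -37.2 kcal/mol at B3LYP-D3(BJ)/def2-SVP; that is a shift of -7.4 kcal/mol. In this class, with 383 steps counted, the shift has a median of -5.6 kcal/mol, eight of ten from -7.2 kcal/mol to -4.3 kcal/mol; this step is among those counted and lies under that span. With a further step of this class in hand, take 5.6 kcal/mol off the value at B3LYP/def2-SVP, and the result estimates that step's reaction energy at B3LYP-D3(BJ)/def2-SVP; 1.6 kcal/mol is the margin, that span's farthest reach from its median; the margin is on the shift between the two levels alone, not on how accurate either level is. Worked on this step, -29.8 kcal/mol less 5.6 kcal/mol makes -35.4 kcal/mol, against -37.2 kcal/mol at B3LYP-D3(BJ)/def2-SVP; the difference, 1.8 kcal/mol, is outside the margin.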